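Notes for later, both reactions as drawn. The 4-fluorophenyl member: `Fc1ccc([C@@H:3]2[CH2:1][CH:6]=[N:9]2)cc1>>Fc1ccc(/[CH:3]=[N:9]/[CH:6]=[CH2:1])cc1`. The dimethoxymethyl member: `COC(OC)[C@@H:3]1[CH2:1][CH:6]=[N:9]1>>COC(OC)/[CH:3]=[N:9]/[CH:6]=[CH2:1]`. The two reactions shown share their class: either one, taken from left to right as drawn, is a four-electron ring opening of a 1-azetine.

Same in both: the left-hand side is a four-membered ring of three carbons and one nitrogen. Round that ring, C3 is bonded to C1, C1 to C6, C6 to N9 by a double bond, and N9 back to C3. The right-hand side is an open chain with the atoms in the order C1, C6, N9, C3. The bond changes are the same for both members. C1-C3 breaks, and that opens the ring. C1-C6 rises to a double bond, which makes C1 a methylene end. N9-C3 rises to a double bond. C6-N9 drops to a single bond.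

Now the one thing that differs, the group on C3. In the 4-fluorophenyl member it is a benzene ring bonded to C3 through one ring carbon, with fluorine on the ring carbon opposite. In the dimethoxymethyl member it is a carbon bearing one hydrogen and two methoxy groups, and that carbon is bonded to C3. On both sides of both reactions the group sits directly on C3, an atom whose bonds change: a ring carbon on the left-hand side, a chain end on the right-hand side.

Reactants and products keep the structures optimised at B3LYP-D3(BJ)/def2-SVP, where their harmonic frequencies are computed as well; which member has the lower, that is the more negative, reaction energy is said only for differences above 1.0 kcal/mol; either member's reaction energy is a difference between the reactant and the product, each at its lowest located minimum: right-hand side less left-hand side; the four reaction energies are computed at B3LYP-D3(BJ)/def2-SVP for the gas phase; the zero-point-corrected energy of a molecule is its electronic energy together with what its harmonic vibrations hold at absolute zero. In electronic energy, -16.2 kcal/mol is computed as the reaction energy of the 4-fluorophenyl member, -7.0 kcal/mol as that of the dimethoxymethyl member, so that the 4-fluorophenyl member lies 9.2 kcal/mol lower. The reaction energies in the zero-point-corrected energy are -17.0 kcal/mol (the 4-fluorophenyl member) and -8.3 kcal/mol (the dimethoxymethyl member): the 4-fluorophenyl member is lower in reaction energy by 8.7 kcal/mol. The difference, the dimethoxymethyl member's reaction energy less the 4-fluorophenyl member's, is what a formal exchange would cost or give: the dimethoxymethyl member's reaction forwards together with the 4-fluorophenyl member's backwards. From electronic energy to the zero-point-corrected energy, -0.8 kcal/mol is the shift of the 4-fluorophenyl member's reaction energy and -1.3 kcal/mol that of the dimethoxymethyl member's: the difference goes from +9.2 kcal/mol to +8.7 kcal/mol, a change of 0.5 kcal/mol. From 264 reactions of this class 313 pairs were formed and counted: by size, reaction energies shift by 0.9 kcal/mol in the median and differences change by 0.2 kcal/mol; eight in ten differences change by no more than 0.3 kcal/mol; a lower member is named in electronic energy in 232 pairs; in the zero-point-corrected energy that member stays lower in 228, gives way in none, and the call is too close in 4; this pair is one of the pairs counted for the class. If a further pair from the class is to be judged, the difference in electronic energy is kept as the estimate in the zero-point-corrected energy, with 0.3 kcal/mol either way covering eight cases out of ten; the ranking is kept in 228 of 232 ranked pairs; a difference changes by 0.2 kcal/mol in the median, a reaction energy on its own shifts by 0.9 kcal/mol: at least twice as much; the 0.3 kcal/mol reflects how the differences scatter, not how accurate the harmonic treatment is. For this pair the rule is off by 0.5 kcal/mol, a miss outside the 0.3 kcal/mol that covers eight pairs in ten; in electronic energy as in the zero-point-corrected energy, the lower reaction energy belongs to the 4-fluorophenyl member.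

How often such an estimate holds was counted on some computed cases of the class; for further cases it may hold less often.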